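Student: How high is the barrier of this step, and how much does the number depend on the level of theory?

Tutor: Let us begin with the drawing: `CC(=O)O[C:7]1=[CH:8][C:2](=O)[C@@H:6]1F>>CC(=O)O/[C:7]([CH:8]=[C:2]=O)=[CH:6]/F`. C7 carries an acetoxy group through its oxygen, and its ring neighbour C6 carries a fluorine and a hydrogen. C2 is the carbonyl carbon, and C8, which bears a hydrogen, links C2 to C7. The molecule on the left contains a four-membered ring.

Now read across the arrow. C2-C6 breaks, and the ring is gone on the right. C2-C8 rises to a double bond, C7-C6 rises to a double bond, and C8-C7 drops to a single bond. The oxygen stays on C2, which now carries two double bonds, and the fluorine stays on C6. The step drawn here, read from left to right, is an electrocyclic ring opening of a cyclobutenone to a vinylketene.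

The saddle point and the minima on both sides were optimised at B3LYP-D3(BJ)/def2-SVP, and every other level is a single-point energy on those structures. That leaves three questions. How high is the barrier at that level? What do the other levels give for this saddle point? And how far apart do those numbers lie?

For all that comes, the level is B3LYP-D3(BJ)/def2-SVP in the gas phase and the energies are given in electronic energy, unless something else is named; a barrier is counted from the reactant at its lowest located minimum. The calculation gives a 31.7 kcal/mol barrier in electronic energy above the reactant at its lowest located minimum at B3LYP-D3(BJ)/def2-SVP in the gas phase. The single points supply the rest, and the next one yields a 32.4 kcal/mol barrier in electronic energy above the reactant at its lowest located minimum at B3LYP/def2-SVP//B3LYP-D3(BJ)/def2-SVP in the gas phase. A further single point brings a 36.6 kcal/mol barrier in electronic energy above the reactant at its lowest located minimum at ωB97X-D/def2-TZVP//B3LYP-D3(BJ)/def2-SVP in the gas phase.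

Now the two ends of the step. What separates the vinylketene from the cyclobutenone? The optimised minima have a -1.7 kcal/mol reaction energy in electronic energy between the separate, relaxed molecules of the two sides at B3LYP-D3(BJ)/def2-SVP in the gas phase. The next single points yield a -1.3 kcal/mol reaction energy in electronic energy between the separate, relaxed molecules of the two sides at B3LYP/def2-SVP//B3LYP-D3(BJ)/def2-SVP in the gas phase. The last pair brings a 3.6 kcal/mol reaction energy in electronic energy between the separate, relaxed molecules of the two sides at ωB97X-D/def2-TZVP//B3LYP-D3(BJ)/def2-SVP in the gas phase.

Back to the saddle point, and to your second question, with the levels taken in the same order. In electronic energy in the gas phase, the change from B3LYP-D3(BJ)/def2-SVP to B3LYP/def2-SVP//B3LYP-D3(BJ)/def2-SVP moves the barrier, counted from the reactant at its lowest located minimum, by 0.6 kcal/mol, which counts as about the same. In electronic energy in the gas phase, the change from B3LYP-D3(BJ)/def2-SVP to ωB97X-D/def2-TZVP//B3LYP-D3(BJ)/def2-SVP raises the barrier, counted from the reactant at its lowest located minimum, by 4.9 kcal/mol.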